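`COC(=O)O[C:1]1=[CH:7][CH:6]=[CH:8][C@H:5]1[SiH3:2]`

A: The opening thought on seeing these structures goes to the silyl group on C5, the one saturated carbon of the ring: `COC(=O)O[C:1]1=[CH:7][CH:6]=[CH:8][C@H:5]1[SiH3:2]>>COC(=O)O[C:1]1=[CH:5][C@H:8]([SiH3:2])[CH:6]=[CH:7]1`.

B: What is the step, then?

A: The step drawn here, read from left to right, is a [1,5]-sigmatropic shift of a silyl group around a cyclopentadiene ring.

B: Read me the drawn structures, atom by atom.

A: The ring has five carbons, in the order C1, C7, C6, C8, C5. The carbonate group stands on C1 on both sides of the arrow. On the left the double bonds are C7-C1 and C8-C6, and on the right they are C5-C1 and C6-C7.

B: So which bonds must change?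

A: Si2-C5 breaks and Si2-C8 forms, and C8 is the ring neighbour of C5. C5-C1 and C6-C7 each rise to a double bond. C8-C6 and C7-C1 each drop to a single bond.

B: What did the forecaster make of the silicon?

A: The forecaster reasoned that silicon should be a good migrating group. It thought that a large, diffuse bonding orbital could bridge two ring carbons at once.

B: And the carbonate? It might tip the balance towards one end.

A: The forecaster mistakenly judged that group remote from the migrating silicon at both ends, though in the reactant the carbonate stands on C1, next to the silyl-bearing C5. It reasoned that a group on a doubly bonded ring carbon in each structure should favour neither side. The two ends should then lie close in energy. The forecaster concluded that the transition state would be central, with the silicon equidistant from C5 and C8.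

B: What lengths did that lead to?

A: The forecaster pictured both partial bonds stretched beyond a normal single bond. It expected one value for Si2-C5 and Si2-C8 alike.

B: And how high did it think the climb would be?

A: The forecaster reasoned that a silyl shift on this ring should be facile. A silyl group carrying only hydrogens should make it no harder.

B: Now the calculation. What happens to the breaking bond?

A: The optimised structures give an Si2-C5 distance of 1.93 Å at the reactant end of the path and an Si2-C5 distance of 2.16 Å at the transition state. The forecast of 2.28 Å for Si2-C5 is 0.12 Å longer than the calculated value and counts as a hit.

B: And its partner on C8?

A: The saddle point has an Si2-C8 distance of 2.17 Å, and the path ends with an Si2-C8 distance of 1.92 Å at the product end of the path. The blind forecast of 2.28 Å for Si2-C8 at the transition state is 0.11 Å longer than the calculated value and counts as a hit.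

B: Lengths are one measure. How far have the two bonds come by bond order?

A: Bond orders are Wiberg bond orders in the IAO basis and charges are IAO charges, at B3LYP-D3(BJ)/def2-SVP. The saddle point carries an Si2-C5 bond order of 0.42 at the transition state and an Si2-C8 bond order of 0.42. Si2-C5 has made 51% of its change in bond order, and Si2-C8 has made 49% of its change in bond order. The calculation assigns a synchronicity of 0.98 at the transition state. The blind forecast that the transition state would be central holds: the saddle point is central.

B: What about the ring bonds at that point?

A: Around the ring, the saddle point shows a C5-C1 bond order of 1.31 at the transition state and a C6-C7 bond order of 1.43. The other pair stands at a C8-C6 bond order of 1.36 and a C7-C1 bond order of 1.42.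

B: Where does the charge sit on the three atoms involved in the shift?

A: The silicon has a charge of 0.65 e on Si2 at the reactant end of the path and a charge of 0.70 e on Si2 at the transition state. The carbon it leaves has a charge of -0.37 e on C5 at the reactant end of the path and a charge of -0.27 e on C5 at the transition state. The carbon that receives it has a charge of -0.16 e on C8 at the reactant end of the path and a charge of -0.24 e on C8 at the transition state.

B: Is there any intermediate along the way?

A: The path has a single stage.

B: Then the energies. How do the two ends compare?

A: Energies are given in electronic energy at ωB97M-V/def2-TZVP//B3LYP-D3(BJ)/def2-SVP in the gas phase, unless something else is named, and a barrier is counted from the minimum at the reactant end of the path. The step comes with a -1.5 kcal/mol reaction energy in electronic energy between the minima at the two ends of the path at ωB97M-V/def2-TZVP//B3LYP-D3(BJ)/def2-SVP in the gas phase.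

B: And how high is the saddle point?

A: The climb comes out as a 12.7 kcal/mol barrier in electronic energy above the minimum at the reactant end of the path at ωB97M-V/def2-TZVP//B3LYP-D3(BJ)/def2-SVP in the gas phase. The blind forecast of 14.0 kcal/mol for the barrier in electronic energy above the minimum at the reactant end of the path at ωB97M-V/def2-TZVP//B3LYP-D3(BJ)/def2-SVP in the gas phase lies 1.3 kcal/mol over the calculated value and counts as a hit.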